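The question is which bonds change in the step `COC(=O)[c:9]1c(=O)o[cH:4][cH:3][cH:6]1.c1cc([CH:5]=[CH2:8])cs1>>COC(=O)[C@:9]12C(=O)O[C@H:4]([CH:3]=[CH:6]1)[C@@H:5](c1ccsc1)[CH2:8]2`, and what barrier the calculation gives for it.

The step drawn here, read from left to right, is a Diels-Alder reaction of a 2-pyrone with an alkene.

The bonds to be made are C9-C8 and C4-C5, both new carbon-carbon single bonds. No bond breaks outright, and the remaining changes are changes of order. C9-C6 drops to a single bond, C3-C4 drops to a single bond, C8-C5 drops to a single bond, and C6-C3 rises to a double bond.

The first molecule, `COC(=O)[c:9]1[cH:6][cH:3][cH:4]oc1=O`, is a pyrone: a six-membered ring of five carbons and one oxygen, with a lactone carbonyl group in the ring. Its diene runs through C9, C6, C3 and C4. The second molecule, `[CH2:8]=[CH:5]c1ccsc1`, is a thiophene bearing a vinyl group, whose two alkene carbons are C5 and C8.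

C9 bears the methyl ester group, is bonded to the lactone carbonyl carbon and carries no hydrogen. C4, at the other end of the diene, is bonded to the ring oxygen and bears one hydrogen. C6 and C3 each bear one hydrogen. C5 bears one hydrogen and the thiophene ring, attached through a ring carbon one atom removed from sulfur. C8 is a methylene end with two hydrogens.

In the product, a new six-membered carbocycle runs through C9, C6, C3, C4, C5 and C8, and the lactone carbonyl carbon and ring oxygen form a bridge between C9 and C4. C9 is now a quaternary carbon bearing the ester group, and C4 is bonded to oxygen, hydrogen, C3 and C5.

On geometries from B3LYP-D3(BJ)/def2-SVP throughout: electronic energies in the gas phase, with barriers from the separated molecules. This step's barrier reads 14.8 kcal/mol at B3LYP-D3(BJ)/def2-SVP and 19.4 kcal/mol at B3LYP-D3(BJ)/def2-TZVP, a move by +4.6 kcal/mol. Over 36 steps of the class, computed alike, that change has a median of +4.8 kcal/mol; its middle eight tenths run from +3.5 kcal/mol to +6.1 kcal/mol: this step lies inside that span. What to allow for on a next step of this class computed alike: 1.3 kcal/mol around the barrier at B3LYP-D3(BJ)/def2-SVP with the class's median added, as in eight of ten or more of these steps. For this step the sum is 19.6 kcal/mol and the barrier at B3LYP-D3(BJ)/def2-TZVP 19.4 kcal/mol: 0.2 kcal/mol apart, within the allowance; with nothing added the two barriers lie 4.6 kcal/mol apart; this step is itself among the 36 steps counted.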